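`CC(C)(O)[N:5]([OH:8])[O:1][CH3:3]`

Nitrogen N5 of the reactant carries three groups: a hydroxyl group through O8, a methoxy group through O1, whose methyl carbon is C3, and a carbon that bears two methyl groups and a hydroxyl group. The step runs `CC(C)(O)[N:5]([OH:8])[O:1][CH3:3]>>CC(C)(O)[N+:5]([OH:8])([O-:1])[CH3:3]`. Sorted by what happens to the bonds, this step stands with steps that start from one molecule, from two public data sets, recomputed at one level, in which likewise a carbon-nitrogen bond forms and a carbon-oxygen bond breaks. The sorting looks at the changing bonds and at which of them share an atom, at nothing beyond in the molecule; the members hold up to 10 non-hydrogen atoms.

The reactant is an open-chain molecule with no formal charge on any atom. N5 holds three single bonds, to two oxygens and one carbon, and has no hydrogen on it. The carbon next to N5 bears no hydrogen either. O8 bears one hydrogen. O1 stands between C3 and N5, so the methyl group sits one atom away from the nitrogen that receives it. C3 is held in the reactant by its single bond to O1 alone.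

In the step, C3-O1 breaks and C3-N5 forms: the methyl group leaves oxygen for nitrogen inside one molecule, with one bond broken and one bond made. At the saddle point C3, O1 and N5 form a ring of three atoms, and O8 lies outside it. In the product N5 bears four groups, with C3 as the new one, and a formal positive charge. O1, bonded to N5 alone, bears a formal negative charge. The two formal charges stand on adjacent atoms and cancel over the molecule.

Measured from the minimum at the reactant end of the path, the two barriers share one level, B3LYP-D3(BJ)/def2-SVP, which also gave geometries and harmonic frequencies; the gas counts as ideal, 1 atm, 298.15 K; in this class one molecule passes through the saddle point. From electronic to Gibbs free energy a barrier adds three changes: zero-point energy, thermal enthalpy, and entropy times minus the temperature. This step's barrier goes from 72.4 kcal/mol in electronic energy to 70.7 kcal/mol in free energy: by -1.7 kcal/mol. Four in five of 111 counted steps of the class show a correction from -2.4 kcal/mol to -0.5 kcal/mol, median -1.6 kcal/mol; this step's correction lies inside that range. With 1.6 kcal/mol taken off, the electronic barrier met the barrier in free energy within 1.1 kcal/mol in at least four of five counted steps; the same serves for a further step of the class. Tried on this step: 72.4 kcal/mol with 1.6 kcal/mol taken off comes to 70.8 kcal/mol; the calculation gives 70.7 kcal/mol: 0.1 kcal/mol off, inside the margin.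

How often such an estimate holds was counted on some computed cases of the class; for further cases it may hold less often.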